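A: Read the drawing first: `CC1(C)O[C@H](c2ccccc2)N([C:4]([O:5][C:6](C)(C)[CH3:1])=[O:9])c2ccc(-c3cc(F)cc(C#N)c3)cc21>>C[C:6](C)=[CH2:1].CC1(C)O[C@H](c2ccccc2)N([C:4](=[O:5])[OH:9])c2ccc(-c3cc(F)cc(C#N)c3)cc21`. In the reactant C6 carries two methyl groups and C1, and it is bonded to O5. C1 is a methyl carbon that bears H1. C4 joins O5, the carbonyl oxygen O9 and the ring nitrogen.

B: Which bonds have to change?

A: O9-H1 forms, while C6-O5 and C1-H1 break. C4-O9 turns into a single bond. O5-C4 becomes a double bond, and C6-C1 rises to a double bond.

A: The reaction is a loss of isobutene from a tert-butyl carbamate.

B: What would one expect from the structures?

A: The forecaster reasoned that the tertiary carbon C6 could carry much positive charge. It expected C6-O5 to stretch well ahead of the proton transfer. The forecaster pictured a tight ion pair of a tert-butyl cation and a carbamate anion, with C6-O5 very long.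

B: And the proton?

A: The forecaster thought the cation a strong acid and the carbonyl oxygen a decent base. It expected H1 to be in flight between C1 and O9.

B: What of the barrier?

A: The forecaster judged that the effects of the nitrogen substituents would roughly offset each other. It argued that in the gas phase nothing would stabilise the charge separation. It expected the barrier to carry that cost, with a small free energy correction.

B: Now the calculation. What are the lengths?

A: The computed structure shows a C6-O5 distance of 1.47 Å at the path's reactant end and C1-H1 at 1.09 Å at the path's reactant end. Next comes 1.41 Å for O9-H1 and 2.19 Å for C6-O5 and 1.25 Å for C1-H1 at the saddle point. The calculation also has O9-H1 measuring 0.98 Å at the end of the path.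

B: How do those lengths compare with the forecast?

A: For the forming bond, the blind forecast of 1.30 Å for O9-H1 in the transition structure came out 0.11 Å too short. The forecast of 2.30 Å for C6-O5 turned out 0.11 Å too long.

B: What else is there on those bonds?

A: Wiberg bond orders come from GFN2-xTB. The computed structure carries an O9-H1 bond order of 0.27 at the saddle, a C6-O5 bond order of 0.20 and a C1-H1 bond order of 0.55. It also carries a C4-O9 bond order of 1.37, an O5-C4 bond order of 1.44 and a C6-C1 bond order of 1.36.

B: How high does the barrier lie?

A: Barriers start from the reactant-side minimum, in gas-phase free energy (1 atm, 298 K, low modes treated after Grimme). The source of the energies and coordinates is OrbMol v2, a neural network potential. The potential aims to copy ωB97M-V in def2-TZVPD. A small network trained on similar steps at the potential's target DFT level corrected each electronic energy. The calculation finds a 35.1 kcal/mol barrier. The blind forecast of 36.0 kcal/mol for the barrier was 0.9 kcal/mol too high. The barrier belongs to a single starting conformer.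

B: And the products?

A: The step closes with an 8.1 kcal/mol reaction energy from one end of the path to the other, with the products together as one complex. The correction enters the electronic energy only, and the thermal terms are the potential's own.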